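Student: Which bonds change in this step, and how high is its barrier?

Tutor: Let us take the structures as drawn, `C/[N:8]=[CH:1]/[O:5][c:7]1ccc(-c2ccccc2)cn1>>C[N:8]([CH:1]=[O:5])[c:7]1ccc(-c2ccccc2)cn1`. As drawn, from left to right, this step is a Chapman rearrangement.

Reactant and product are isomers: one molecule goes in and one comes out. Start at the reacting atoms and look at what each one carries. N8 bears a methyl group and is doubly bonded to C1. C1 bears one hydrogen and a single bond to O5, so it stands between the nitrogen and the oxygen. O5 is the link from C1 to C7. C7 is a carbon of a pyridine ring, and one of its two ring neighbours is the ring nitrogen. That ring has six atoms, five carbons and one nitrogen. A phenyl group sits on the ring carbon that lies three bonds from C7, whichever way round the ring you count. Read along the chain, the reacting atoms run C7, O5, C1, N8, and the two ends of that chain are the atoms that become bonded.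

Now the changes. C7-N8 forms and C7-O5 breaks, so the pyridine ring has left O5 and stands on N8. O5-C1 rises to a double bond and C1-N8 drops to a single bond. What is new in the product is a formyl group on nitrogen: N8 now bears the methyl group, C1 and C7 through three single bonds, and C1 bears its hydrogen and the carbonyl oxygen O5. The phenyl group and the ring nitrogen keep the bonds they have as drawn.

Electronic energies in the gas phase, barriers from the reactant at its lowest located minimum; both levels on geometries from B3LYP-D3(BJ)/def2-SVP.

Between M06-2X/def2-TZVP and ωB97M-V/def2-TZVP this step's barrier moves by -3.1 kcal/mol: from 42.8 kcal/mol to 39.7 kcal/mol.

Eight of ten of the 102 steps of its class computed alike show a move between -3.7 kcal/mol and -2.7 kcal/mol, with a median of -3.0 kcal/mol: this step lies inside that span.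

What to allow for on a next step of this class computed alike: 0.7 kcal/mol around the barrier at M06-2X/def2-TZVP with the class's median added, as in eight of ten or more of these steps.

For this step too the sum came within the allowance: 39.8 kcal/mol, 0.1 kcal/mol from its barrier at ωB97M-V/def2-TZVP.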